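Begin with what sits at the reacting atoms, and read it off the drawing: `Fc1cc(F)cc([C@@H:7]2[CH:11]=[CH:4][CH2:9][CH:1]=[CH:2]2)c1>>Fc1cc(F)cc(-[c:7]2[cH:11][cH:4][cH:9][cH:1][cH:2]2)c1.[H][H]`. As drawn, from left to right, this step is a loss of dihydrogen from a cyclohexa-1,4-diene to an arene.

What does the reactant hold? It has a six-membered carbocycle with two carbon-carbon double bonds, and on one of its two saturated carbons an aryl ring that carries fluorine at both meta positions. That saturated carbon is C7. It bears H7 and the aryl ring, and its ring neighbours are C11 and C2, each a vinylic carbon with one hydrogen. Across the ring stands the other saturated carbon, C9, a methylene carbon with H9 and a second hydrogen. Its ring neighbours are C4 and C1, also vinylic with one hydrogen each. The double bonds are C11-C4 and C1-C2, so each one links a neighbour of C7 to a neighbour of C9. Neither fluorine stands on a reacting atom, and the aryl ring keeps its bonds as drawn.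

Which bonds change? H7-C7 breaks and C9-H9 breaks, and the two hydrogens leave as one molecule, for H7-H9 forms. In the ring, C7-C11, C7-C2, C4-C9 and C9-C1, drawn single, gain double-bond character, while C11-C4 and C1-C2, drawn double, give up double-bond character. What is new in the product? The diene ring is now a benzene ring, joined through C7 to the fluorinated aryl ring, which makes the molecule a biaryl. C7 bears the aryl ring and no hydrogen, C9 bears one hydrogen, and beside the biaryl stands free dihydrogen.

Barriers from the reactant at its lowest located minimum, in electronic energy, in the gas phase, on geometries optimised at B3LYP-D3(BJ)/def2-SVP. This step's barrier is 49.3 kcal/mol at M06-2X/def2-TZVP and 48.8 kcal/mol at ωB97M-V/def2-TZVP: it moves by -0.5 kcal/mol. Over 73 steps of the class, computed alike, that change has a median of -0.7 kcal/mol; its middle eight tenths run from -0.9 kcal/mol to -0.4 kcal/mol: this step lies inside that span. For a next step of this class computed alike: add the class's median to the barrier at M06-2X/def2-TZVP and allow for 0.3 kcal/mol: so near the sum came to the barrier at ωB97M-V/def2-TZVP in eight of ten or more of these steps. Tried on this step: 48.6 kcal/mol expected, 48.8 kcal/mol found at ωB97M-V/def2-TZVP: off by 0.2 kcal/mol, inside the allowance.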